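What do you find on the reacting atoms? Read it off the reaction as drawn, `C1CCC(C[S@@H+:3][SiH2-:1])C1>>C1CCC(C[S:3][SiH3:1])C1`. Sulfur S3 has three neighbours: H3, Si1 and a methylene carbon, and that methylene carbon is bonded to a five-membered carbon ring. Silicon Si1 bears two hydrogens besides its bond to S3. As drawn, from left to right, this step is a shift of a hydrogen from sulfur to silicon in the Lewis adduct of a silylene with a single thiol molecule, the second half of the insertion into the S-H bond, computed in the gas phase. Now look at the formal charges of the reactant, `[SiH2-:1][SH+:3]CC1CCCC1`: S3 bears a plus and Si1, right beside it, a minus. Which bonds change? Two of them, in the same step: S3-H3 breaks and Si1-H3 forms. What is new in the product, `[SiH3:1][S:3]CC1CCCC1`? Si1 now bears three hydrogens, the former H3 among them, S3 has two neighbours, Si1 and the methylene carbon, and both formal charges are gone. Geometries from B3LYP-D3(BJ)/def2-SVP; on them electronic energies in the gas phase, barriers from the reactant at its lowest located minimum. Between B3LYP-D3(BJ)/def2-SVP and B3LYP-D3(BJ)/def2-TZVP this step's barrier moves by +1.1 kcal/mol: from 16.4 kcal/mol to 17.5 kcal/mol. In its class the 141 steps computed alike have a median move of +1.1 kcal/mol; eight of ten are found in the span from +0.3 kcal/mol to +1.5 kcal/mol: this step lies inside that span. For a next step of this class computed alike, add the class's median to its barrier at B3LYP-D3(BJ)/def2-SVP and allow 0.8 kcal/mol either way for the barrier at B3LYP-D3(BJ)/def2-TZVP: for eight of ten or more of the counted steps the allowance was enough. Before anything is added, this step's two barriers stand 1.1 kcal/mol apart; the median puts the sum at 17.5 kcal/mol, a distance of 0.0 kcal/mol: within the allowance. This step is one of the 141 steps counted.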